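In `Fc1cccc([C@@H:6]2[CH2:3][CH:5]=[N:9]2)c1>>Fc1cccc(/[CH:6]=[N:9]\[CH:5]=[CH2:3])c1`, a meta-fluorophenyl group sits on C6, the ring carbon bonded to N9 and to C3, and the neighbouring ring atoms C3, C5 and N9 carry no substituent other than hydrogen. The step drawn here, read from left to right, is a four-electron ring opening of a 1-azetine. The reactant `Fc1cccc([C@@H:6]2[CH2:3][CH:5]=[N:9]2)c1` has one four-membered ring, which runs from C6 through C3 and C5 to N9 and back to C6. C6 bears the aryl ring and one hydrogen, and as drawn it is a stereocentre. C3 is a methylene group between C6 and C5. C5 bears one hydrogen and is joined to N9 by the only double bond of the four-membered ring. N9 bears no hydrogen, and its two ring bonds go to C5 and C6. The fluorine stands on the aryl ring, meta to the carbon that bears C6, and it is attached to none of the labelled atoms. In the step as drawn, C3-C6 breaks, and this opens the four-membered ring. C3-C5 rises to a double bond. C5-N9 drops to a single bond. N9-C6 rises to a double bond. Four bonds change in all: one breaks, three change their order, and no bond forms between atoms that were unbonded in the reactant. The product `[CH2:3]=[CH:5]/[N:9]=[CH:6]\c1cccc(F)c1` is an open chain with two new double bonds: C3 is now a methylene end doubly bonded to C5, and C6 now bears the aryl ring and one hydrogen and is doubly bonded to N9, so the stereocentre of the reactant is gone. B3LYP-D3(BJ)/def2-SVP, gas phase, for energies, geometries and harmonic frequencies alike; in this class one molecule passes through the saddle point, and both barriers count from the reactant at its lowest located minimum. Added here is the change in zero-point energy, the energy that a molecule's vibrations keep even at absolute zero. This reaction's barrier: 34.6 kcal/mol in electronic energy, 32.8 kcal/mol with zero-point energy; the correction is -1.8 kcal/mol. 329 reactions of the class are counted: their median correction is -1.8 kcal/mol, and four of five run from -2.1 kcal/mol to -1.5 kcal/mol. What to try on a further reaction of the class: take off 1.8 kcal/mol, allow a margin of 0.3 kcal/mol; at least four cases in five stayed inside that. 34.6 kcal/mol less 1.8 kcal/mol leaves 32.8 kcal/mol; computed: 32.8 kcal/mol; the gap, 0.0 kcal/mol, lies inside the margin.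

How often such an estimate holds was counted on some computed cases of the class; for further cases it may hold less often.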